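Let us put the two structures on the board, `CC(O)([CH:9](O)[OH:4])[CH:8]=[O:7]` and `CC(O)([C:9](O)=[O:4])[CH2:8][OH:7]`, and begin where the forecaster began. The forecaster thought of the step as an internal redox transfer done in one motion. It reasoned that C9 would give up H9 as a hydride, since the two hydroxyl groups on C9 should push electron density toward that hydrogen. The forecaster pictured C8 as the acceptor, and it reasoned that O7 would take the proton H4 from O4 as the hydride arrives. To the forecaster the proton shift should be comfortable inside a six-membered ring. The hydride shift was thought to be the awkward part, because the forecaster judged that a one-carbon bridge between C9 and C8 would not let the breaking and forming bonds line up. The forecaster concluded that the backbone would have to distort to put H9 in a bridging position.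

From there the forecaster argued toward the position of the transition state. It reasoned that turning a geminal diol and an aldehyde into a carboxylic acid and an alcohol should release a good deal of energy. Such a driving force, the forecaster inferred, should pull the transition state toward the reactant side. It expected C9-H9 to be stretched only in part. It expected O4-H4 to be lengthened with the proton not yet centred between the oxygens, since the forecaster thought the proton would answer the charge building on O7. For the barrier, the forecaster reasoned that the awkward bridge and the absence of a catalyst should make it costly, and that the proton relay should temper it by offsetting charge separation.

Now what we can read off the drawings ourselves. Between reactant and product, C9-H9 breaks and O4-H4 breaks; C8-H9 forms and O7-H4 forms. C8-O7 drops to a single bond, and C9-O4 rises to a double bond. The reacting atoms make a ring of six at the transition state.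

We turn to the geometry of that ring. The calculation gives C9-H9 at 1.57 Å and O4-H4 at 1.03 Å and C8-H9 at 1.42 Å and O7-H4 at 1.61 Å at the transition state. To ask how much bonding sits in those distances we need a convention: charges are IAO charges and bond orders are Wiberg bond orders in the IAO basis, at B3LYP-D3(BJ)/def2-SVP on the data set's geometries. On the hydride side the calculation gives a C9-H9 bond order of 0.36 at the transition state and a C8-H9 bond order of 0.47. On the proton side it gives an O4-H4 bond order of 0.67 and an O7-H4 bond order of 0.18. Expressed as shares of the change: C9-H9 has made 61% of its change in bond order, and O4-H4 has made 18% of its change in bond order. For the two new bonds: C8-H9 has made 50% of its change in bond order, and O7-H4 has made 17% of its change in bond order. Comparing the two breaking bonds, C9-H9 is further along than O4-H4 at the transition state. Comparing the two forming bonds, C8-H9 is further along than O7-H4 at the transition state. Over the whole set, the four forming and breaking bonds have made 37% of their change in bond order on average at the transition state. The hydrogen between the carbons carries, by the calculation, a charge of -0.01 e on H9, while the one between the oxygens carries a charge of 0.35 e on H4.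

How high does this ring sit? A word on bookkeeping: what follows is electronic energy at B3LYP-D3/TZVP in the gas phase wherever nothing else is named, with each barrier counted from the reactant as the data set optimised it on its own. The RGD1 data set gives the energies, at B3LYP-D3/TZVP; ours, on the set's geometries, are the bond orders and charges, at B3LYP-D3(BJ)/def2-SVP; the set assigned the saddle point to this reaction with a trained classifier, and it reports no path followed from it at a DFT level. The data set lists this step in the opposite direction: the side told here as the reactant is the one that it lists as the product, and the barrier told here is counted from the data set's own energies of the saddle point and of that side. The calculation gives a barrier in electronic energy at B3LYP-D3/TZVP in the gas phase (above the reactant as the data set optimised it on its own) that comes to 51.8 kcal/mol. For the balance of the two sides it gives a -14.0 kcal/mol reaction energy in electronic energy at B3LYP-D3/TZVP in the gas phase (between the molecules of the two sides, each as the data set optimised it on its own). The way back has a reverse barrier in electronic energy at B3LYP-D3/TZVP in the gas phase (above the product as the data set optimised it on its own) that comes to 65.7 kcal/mol.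

Now item by item. On the position of the transition state: the blind forecast that the transition state would be early holds: this is an early transition state. On the carbon-hydrogen distance: the blind forecast of 1.38 Å for C9-H9 at the transition state was 0.19 Å too short. On the oxygen-hydrogen distance: the forecast of 1.12 Å for O4-H4 was 0.09 Å too long, which counts as a hit. On the height: the blind forecast of 36.0 kcal/mol for the barrier in electronic energy at B3LYP-D3/TZVP in the gas phase (above the reactant as the data set optimised it on its own) was 15.8 kcal/mol too low.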